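The reaction, with its reacting atoms labelled, is drawn as `CC[N+:5](=[CH2:6])[O-:4].CO/[CH:8]=[CH:2]/C>>CC[N:5]1[CH2:6][C@@H:2](C)[C@H:8](OC)[O:4]1`. As drawn, from left to right, this step is a 1,3-dipolar cycloaddition of a nitrone to an alkene. On the nitrone `[CH2:6]=[N+:5]([O-:4])CC`, N5 carries an ethyl group and a formal positive charge, O4 carries a formal negative charge, and C6 is a methylene end with two hydrogens, double-bonded to N5. The alkene `C/[CH:2]=[CH:8]/OC` has one hydrogen and one substituent on each alkene carbon: a methoxy group on C8 and a methyl group on C2, drawn trans to each other across C2-C8. Two bonds form: C6-C2 joins the methylene end to the methyl-bearing carbon, and O4-C8 joins the nitrone oxygen to the methoxy-bearing carbon. C6-N5 drops to a single bond, and C2-C8 drops to a single bond. In the product `CC[N:5]1[CH2:6][C@@H:2](C)[C@H:8](OC)[O:4]1` the formal charges are gone, C8 is bonded to both O4 and the methoxy oxygen, and C2 and C8 are stereocentres. The transition state is endo, with the methyl group as the reference group, and its reacting atoms form a ring of five atoms. No structure was relaxed in a solvent model: each such model acts on the gas-phase geometries as they are; the level is B3LYP-D3(BJ)/def2-SVP throughout, and the kind of energy is electronic; barriers are heights above the separated molecules. For this step the calculation gives a barrier of 6.5 kcal/mol in the gas phase and of 8.3 kcal/mol in a conductor-like polarizable continuum model of toluene, and the shift is +1.8 kcal/mol. Across the 489 steps counted in this class, this change of medium moves the barrier by +1.6 kcal/mol in the median; +0.9 kcal/mol to +2.4 kcal/mol covers eight of ten steps; this step, itself counted, lies within that span. Should a further step of the class come up, add 1.6 kcal/mol to its barrier in the gas phase to estimate the one in the conductor-like model of toluene; the margin on that is 0.8 kcal/mol, the span's greatest distance from the median; the margin is as wide as the shift scatters in the class and says nothing of a model's accuracy. With this step's own numbers the rule reads 6.5 kcal/mol plus 1.6 kcal/mol, or 8.1 kcal/mol; the barrier computed in the conductor-like model of toluene is 8.3 kcal/mol, a distance of 0.2 kcal/mol, inside the margin; with nothing added the gap would be 1.8 kcal/mol.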